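On first seeing `C[N:9](O)[C:4](=[O:2])/[CH:5]=N/O`, the forecaster pictured the loss of carbon monoxide joined to a shift of the amide nitrogen from the carbonyl carbon to the oxime carbon. What has to be known before anything can be said about cost? The drawn structures give the bookkeeping. In the reactant C4 carries O2 and is bonded to both N9 and C5. On the product side stand `[O+:2]#[C-:4]` and `C[N:9](O)/[CH:5]=N/O`. So N9-C5 forms, C4-C5 breaks and N9-C4 breaks, and the three atoms C4, C5 and N9 make up a ring of three at the transition state.

How high would the barrier be? The forecaster reasoned that two strong bonds to carbon would have to be given up for one new bond. It reasoned that the gain of a very stable small molecule and of a conjugated product could pay back only a part of this. The forecaster concluded that the barrier should lie in the upper range of such extrusions.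

Which of the two old bonds would be stretched further? The forecaster argued that the carbon-carbon bond should be the more broken of the two, since the new bond from nitrogen to the trigonal C5 would have to be well formed for the shift to be going at all. It thought that N9-C4 would keep some residual interaction with the departing carbon. The forecaster expected a central transition state.

What does the saddle point look like? The calculation gives lengths of 1.65 Å for N9-C5 and 1.52 Å for C4-C5 and 1.81 Å for N9-C4 at the transition state. Lengths alone do not say how much bonding remains, and a measure is needed: by bond order is meant the Wiberg bond order in the IAO basis, by charge the IAO charge, at B3LYP-D3(BJ)/def2-SVP on the data set's geometries. By that measure the calculation gives a bond order of 0.66 for N9-C5 at the transition state, and the bond order of N9-C4 at the transition state, 0.52, is smaller than that of C4-C5, 0.88. On how far each old bond has come: N9-C4 stands at 54% of its change in bond order at the transition state, and C4-C5 stands at 11% of its change in bond order. So the forecast that the carbon-carbon bond would be the more broken of the two does not hold. For the new bond, N9-C5 stands at 54% of its change in bond order. For all three, the three forming and breaking bonds have made 40% of their change in bond order on average. What of the carbonyl group? The calculation gives a bond order of 2.11 for C4-O2.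

Now the energies, and with them the question of what is being counted: energies are given in electronic energy at B3LYP-D3/TZVP in the gas phase, unless something else is named, and a barrier is counted from the reactant as the data set optimised it on its own. The RGD1 data set gives the energies, at B3LYP-D3/TZVP; ours, on the set's geometries, are the bond orders and charges, at B3LYP-D3(BJ)/def2-SVP; the set assigned the saddle point to this reaction with a trained classifier, and it reports no path followed from it at a DFT level. For the forward step the calculation gives a barrier of 81.6 kcal/mol in electronic energy at B3LYP-D3/TZVP in the gas phase (above the reactant as the data set optimised it on its own). How do the two sides compare? The calculation gives a reaction energy in electronic energy at B3LYP-D3/TZVP in the gas phase (between the molecules of the two sides, each as the data set optimised it on its own) that comes to 16.8 kcal/mol. For the way back it gives a reverse barrier in electronic energy at B3LYP-D3/TZVP in the gas phase (above the separate products, each as the data set optimised it on its own) that comes to 64.8 kcal/mol.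

That leaves the verdicts, item by item. On the carbon-carbon bond: the blind forecast of 2.05 Å for C4-C5 at the transition state came out 0.53 Å too long. On the bond from nitrogen to the carbonyl carbon: the forecast of 1.85 Å for N9-C4 came out 0.04 Å too long, which counts as a hit. On the place of the saddle point: the blind forecast that the transition state would be central does not hold: the saddle point is early. On the barrier: the blind forecast of 58.0 kcal/mol for the barrier in electronic energy at B3LYP-D3/TZVP in the gas phase (above the reactant as the data set optimised it on its own) came out 23.6 kcal/mol too low.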